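`C=C[C:2]#[N+:3][O-:7].CS(=O)(=O)[C:8]#[N:1]`

The ring in which the bonds change has five atoms, C2, N3, O7, C8 and N1, and they stand labelled in `C=C[C:2]#[N+:3][O-:7].CS(=O)(=O)[C:8]#[N:1]>>C=C[c:2]1[n:3][o:7][c:8](S(C)(=O)=O)[n:1]1`. The step drawn here, read from left to right, is a 1,3-dipolar cycloaddition of a nitrile oxide to a cyano group.

Read the left side atom by atom. C2 bears the vinyl group and is triply bonded to N3. N3 carries the positive charge and is joined to O7, which carries the negative one. In the other molecule C8 bears the sulfonyl group and is triply bonded to N1. Two new bonds form, C2-N1 and O7-C8.

What has to be known before anyone speaks of the barrier of this step? How high is the saddle point? Above what is it counted? Does the figure stay put when the same structures meet another level of theory?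

A number means nothing until its terms are stated: what follows is electronic energy at ωB97M-V/def2-TZVP on geometries from B3LYP-D3(BJ)/def2-SVP in the gas phase, with each barrier counted from the separated molecules, wherever nothing else is named. On those terms the calculation arrives at an 8.1 kcal/mol barrier at ωB97M-V/def2-TZVP//B3LYP-D3(BJ)/def2-SVP in the gas phase, in electronic energy, above the separated molecules.

A sceptic asks about the zero next. The two molecules also form a complex, and that minimum is a starting point of its own. Counted from there, the same saddle point carries a 15.8 kcal/mol barrier at ωB97M-V/def2-TZVP//B3LYP-D3(BJ)/def2-SVP in the gas phase, in electronic energy, above the complex of the two partners. How far apart do the two zeros lie on the level that made the geometries? Counted from the complex of the two partners the barrier in electronic energy at B3LYP-D3(BJ)/def2-SVP in the gas phase is 9.7 kcal/mol higher than counted from the separated molecules. One caution: in a basis of this size each partner borrows the other's basis functions once the two are close, which lowers the complex and the transition state by a few kcal/mol against the separated molecules (basis-set superposition).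

That leaves the level itself. Keep every structure as it is, and change only the energy evaluation. One set of structures, the saddle point and the minima on both sides as optimised at B3LYP-D3(BJ)/def2-SVP, gives a barrier in electronic energy above the separated molecules in the gas phase of 3.7 kcal/mol at B3LYP-D3(BJ)/def2-SVP, 2.8 kcal/mol at B3LYP-D3(BJ)/6-31G(d), 6.8 kcal/mol at PBE0-D3(BJ)/def2-TZVP, 7.9 kcal/mol at ωB97X-D/def2-SVP and 8.1 kcal/mol at ωB97M-V/def2-TZVP.

Each entry can be tested against the level that made the geometries. What happens when the functional stays and only the basis set changes? In electronic energy in the gas phase, the change from B3LYP-D3(BJ)/def2-SVP to B3LYP-D3(BJ)/6-31G(d)//B3LYP-D3(BJ)/def2-SVP moves the barrier, counted from the separated molecules, by 0.9 kcal/mol: the two values count as about the same. What happens when both are exchanged? In electronic energy in the gas phase, the change from B3LYP-D3(BJ)/def2-SVP to PBE0-D3(BJ)/def2-TZVP//B3LYP-D3(BJ)/def2-SVP raises the barrier, counted from the separated molecules, by 3.1 kcal/mol. One more test remains, with a new functional on the original basis set: in electronic energy in the gas phase, the change from B3LYP-D3(BJ)/def2-SVP to ωB97X-D/def2-SVP//B3LYP-D3(BJ)/def2-SVP raises the barrier, counted from the separated molecules, by 4.2 kcal/mol.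

Where does the step lead, once past the saddle point? The step shows a reaction energy of -48.2 kcal/mol at B3LYP-D3(BJ)/def2-SVP in the gas phase, in electronic energy, between the minima at the two ends of the path. The same path carries a reaction energy of -54.2 kcal/mol at ωB97M-V/def2-TZVP//B3LYP-D3(BJ)/def2-SVP in the gas phase, in electronic energy, between the minima at the two ends of the path.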